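Read the groups at the reacting atoms off the drawing: `FC=[C:3]=[O:7].O=[C:1]=[CH:5]Br>>O=[C:1]1[O:7]/[C:3](=C/F)[C@@H:5]1Br`. Bromine and one hydrogen sit directly on C5, the outer carbon of the bromoketene `O=[C:1]=[CH:5]Br`. The neighbour of C5 in that molecule is C1, the central ketene carbon, which bears nothing besides C5 and its own oxygen. In the fluoroketene `[O:7]=[C:3]=CF` the reacting atoms are the central carbon C3 and its oxygen O7. C3 carries no halogen itself. Fluorine stands one atom out, on the carbon next to C3, and that carbon also holds one hydrogen. Each molecule therefore brings one halogen: bromine on a reacting atom, fluorine beside one. The product `O=C1O/C(=C/F)[C@@H]1Br` holds a four-membered ring.

As drawn, from left to right, this step is a [2+2] cycloaddition of two ketenes to a 4-alkylidene beta-lactone (the diketene type).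

Walk round that ring and each atom can be accounted for. C1 keeps its unlabelled oxygen as a carbonyl group and is now singly bonded to both O7 and C5. O7 stands between C1 and C3. C3 keeps its double bond to the fluorine-bearing carbon, and that double bond now lies outside the ring. C5 keeps its bromine and its hydrogen, is bonded to both C1 and C3, and is drawn as a stereocentre.

Two bonds form in this step. The new bond C5-C3 joins the outer carbon of the bromoketene to the central carbon of the fluoroketene. The new bond C1-O7 joins the central carbon of the bromoketene to the oxygen of the fluoroketene. C5-C1 drops to a single bond, and C3-O7 drops to a single bond. Each ketene comes in with two double bonds, and the product has two double bonds in all: the carbonyl group at C1 and the carbon-carbon double bond at C3. Fluorine and bromine stay on the carbons that held them in the ketenes.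

Counted from the complex of the two partners, the energies are electronic, at B3LYP-D3(BJ)/def2-SVP in the gas phase; how far a bond has come is measured by the share made of its change in Wiberg bond order from end to end of the path. The step has a barrier of 13.8 kcal/mol and a reaction energy of -37.4 kcal/mol. At the saddle point C5-C3 measures 1.81 Å (bond order 0.53) and C1-O7 measures 2.61 Å (bond order 0.09). On the mean the two forming bonds have come 30% of their way at the saddle point; the 251 steps of its class computed alike show a median of 33%, eight of ten between 26% and 44%: this step lies inside that span. Halved at the median of their reaction energies, -30.8 kcal/mol, these steps show a median of 28% at the saddle points of the more downhill half and of 39% in the other half: in this class the bonds have come less far at the saddle points of the more downhill steps; this step is of the more downhill half. Three classes, computed alike and ordered by their median reaction energies, each with that median and, behind it, the median of how far the bonds have come at its saddle points: a 1,3-dipolar cycloaddition of a diazo compound to an alkyne, 233 steps: -44.0 kcal/mol, 27%; this step's class, 251 steps: -30.8 kcal/mol, 33%; a Diels-Alder reaction of an azine with an alkene, 210 steps: -7.0 kcal/mol, 42%. In 97 of every 100 steps of this step's class the bond that stands in C5-C3's place is further along at the saddle point than the one in C1-O7's, in 0 the other way round; in 3 the two are level or no call can be made; in this step C5-C3 is the further along. Eight of ten or more of the steps of this step's class keep within 11 points of its median; allow for as much on a next step of the class; less far the more downhill that next step is. At the more reliable ωB97M-V/def2-TZVP the median reaction energy for the Diels-Alder reaction of an azine with an alkene would be about -13 kcal/mol in place of -7.0 kcal/mol.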